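`COC(=O)[N-:1]/[N+:4](C)=[N:3]/C.C1C[CH:2]=[CH:6]O1`

A methoxycarbonyl group sits on N1, and methyl groups sit on N3 and N4, in the open-chain reactant of `COC(=O)[N-:1]/[N+:4](C)=[N:3]/C.C1C[CH:2]=[CH:6]O1>>COC(=O)[N:1]1[N:4](C)[N:3](C)[C@H:6]2OCC[C@@H:2]12`. The step drawn here, read from left to right, is a 1,3-dipolar cycloaddition of an azimine to an alkene. The azimine is a chain of three nitrogen atoms, with N4 as its middle atom. As drawn, N1 bears a formal negative charge, N4 bears a formal positive charge, and N3 is joined to N4 by a double bond. The alkene partner is dihydrofuran, a five-membered ring with one oxygen atom. Its double bond joins C6, which bears the ring oxygen, to C2, which bears a ring methylene group, and each of these two carbons carries one hydrogen. The product is a neutral bicycle of two fused five-membered rings. The new ring holds N1, N4, N3, C6 and C2, and it shares the C6-C2 edge with the oxygen ring. Two bonds form: N3-C6 and N1-C2. None of the drawn bonds breaks. N3-N4 drops to a single bond, and C6-C2 drops to a single bond. Both C6 and C2 are drawn as stereocentres in the product. One set of geometries, optimised at B3LYP-D3(BJ)/def2-SVP, serves both levels; each reaction energy is taken between the separate, relaxed molecules of the two sides; electronic energies in the gas phase are used throughout. From M06-2X/def2-TZVP to ωB97M-V/def2-TZVP this step's reaction energy goes from -47.9 kcal/mol to -50.0 kcal/mol: the reaction energy shifts by -2.1 kcal/mol. Within the class, over 232 counted steps, shifts run from -2.6 kcal/mol to -1.2 kcal/mol in eight cases of ten, with a median of -2.1 kcal/mol; this step, one of those counted, lies inside that span. On a further step of the class, the class's rule gives its reaction energy at ωB97M-V/def2-TZVP as the one at M06-2X/def2-TZVP less 2.1 kcal/mol, usually to within 0.9 kcal/mol, as far as that span reaches from the median; the margin is on the shift between the two levels alone, not on how accurate either level is. Worked on this step, -47.9 kcal/mol less 2.1 kcal/mol makes -50.0 kcal/mol: the value at ωB97M-V/def2-TZVP, to the tenth.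

How often such an estimate holds was counted on some computed cases of the class; for further cases it may hold less often.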